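The bonds to be made and broken are read from `[CH2:2]=[S+:9][O-:5].C[C:4]#[C:8]C(F)F>>C[C:4]1=[C:8](C(F)F)[O:5][S:9][CH2:2]1`: C2-C4 and O5-C8 are the two that form, and none is drawn as breaking. The step drawn here, read from left to right, is a 1,3-dipolar cycloaddition of a sulfine (a thiocarbonyl oxide) to an alkyne.

What are the two molecules? The sulfine `[CH2:2]=[S+:9][O-:5]` is a chain of three atoms. C2 is its methylene end, bears two hydrogens and is joined to S9 by a double bond. S9 carries a formal positive charge and is joined by a single bond to O5, which carries a formal negative charge. The alkyne `C[C:4]#[C:8]C(F)F` has a triple bond between C4 and C8. C4 bears a methyl group, C8 a difluoromethyl group, and neither carbon bears a hydrogen.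

Which end of the sulfine meets which carbon of the alkyne? C2 bonds to C4, the carbon with the methyl group. O5 bonds to C8, the carbon with the difluoromethyl group. At the saddle point the reacting atoms C2, S9, O5, C8 and C4 form a ring of five atoms.

What becomes of the bonds already present? C2-S9 drops to a single bond. C4-C8 is drawn triple in the alkyne and double in the product. S9-O5 is drawn single on both sides of the arrow, so the drawing shows no change in it.

What is new in the product? `C[C:4]1=[C:8](C(F)F)[O:5][S:9][CH2:2]1` holds a new ring of five members, closed by the two new bonds. The formal charges on S9 and O5 are gone. C4 now bears C2 beside its methyl group, and C8 bears O5 beside its difluoromethyl group.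

Counted from the complex of the two partners: electronic energies, gas phase, geometries from B3LYP-D3(BJ)/def2-SVP throughout. This step's barrier reads 21.3 kcal/mol at B3LYP/def2-SVP and 18.9 kcal/mol at B3LYP-D3(BJ)/def2-SVP, a move by -2.4 kcal/mol. That move has a median of -2.6 kcal/mol in its class (42 steps computed alike) and runs from -4.0 kcal/mol to -1.8 kcal/mol in eight of ten: this step lies inside that span. Add the class's median to a barrier at B3LYP/def2-SVP: in eight of ten or more of these steps the sum lay within 1.4 kcal/mol of the barrier at B3LYP-D3(BJ)/def2-SVP; on a next step of the class allow for as much. For this step the sum is 18.7 kcal/mol and the barrier at B3LYP-D3(BJ)/def2-SVP 18.9 kcal/mol: 0.2 kcal/mol apart, within the allowance; taken as it is, the barrier at B3LYP/def2-SVP misses that at B3LYP-D3(BJ)/def2-SVP by 2.4 kcal/mol; this step is itself among the 42 steps counted.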